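`[H]/[N:2]=[C:10](\[N:6]=[C:5](\C)[NH2:7])[C:3](N)=O`

Two bonds have to break in this step, N7-H7 and C3-C10, and one new bond, C3-H7, forms. The starting compound `[H]/[N:2]=[C:10](\[N:6]=[C:5](\C)[NH2:7])[C:3](N)=O` carries a carboxamide group through C3 on the imine carbon C10, and C10 is joined through N6 to the amidine carbon C5, which bears a methyl group and the amino nitrogen N7. The hydrogen H7 leaves N7 and ends on C3, so the carboxamide group departs as `NC=O`. What remains is `[H]/N=C(\C)N=C=N`.

The drawn structures show the consequences along the chain. C5-N7 rises to a double bond. C5-N6 drops to a single bond. C10-N6 rises to a double bond, so that C10 ends with two double bonds to nitrogen. At the saddle point six of the seven named atoms form a ring, and N2 stands outside it, attached to C10. The whole reaction reads `[H]/[N:2]=[C:10](\[N:6]=[C:5](\C)[NH2:7])[C:3](N)=O>>[H]/[N:7]=[C:5](\C)[N:6]=[C:10]=[NH:2].N[CH:3]=O`.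

The saddle point and the minima on both sides of it were optimised at B3LYP-D3(BJ)/def2-SVP in the gas phase; each further level enters as a single point on those geometries. Two questions are open for this case. How high is the barrier for moving H7 across the ring while the carbon-carbon bond is given up? And how does the number depend on the level named with it?

On conventions, what follows is electronic energy at B3LYP-D3(BJ)/def2-SVP in the gas phase wherever nothing else is named, with each barrier counted from the minimum at the reactant end of the path. For this saddle point, on the geometries optimised at B3LYP-D3(BJ)/def2-SVP, the saddle point's and those of the minima on both sides, the barrier in electronic energy above the minimum at the reactant end of the path in the gas phase comes to 70.6 kcal/mol at B3LYP-D3(BJ)/def2-SVP, 71.3 kcal/mol at B3LYP/def2-SVP and 73.4 kcal/mol at ωB97M-V/def2-TZVP.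

The reaction energies are a separate matter. The optimisation level yields a reaction energy of 20.5 kcal/mol in electronic energy between the minima at the two ends of the path at B3LYP-D3(BJ)/def2-SVP in the gas phase. The same calculation with the dispersion term left out has a reaction energy of 19.9 kcal/mol in electronic energy between the minima at the two ends of the path at B3LYP/def2-SVP//B3LYP-D3(BJ)/def2-SVP in the gas phase. The third level returns a reaction energy of 21.8 kcal/mol in electronic energy between the minima at the two ends of the path at ωB97M-V/def2-TZVP//B3LYP-D3(BJ)/def2-SVP in the gas phase.

The shifts of the barrier against the geometry's own level come next, in the same order of levels. As for the dispersion correction, at B3LYP-D3(BJ)/def2-SVP, in electronic energy, the D3(BJ) dispersion term moves the barrier, counted from the minimum at the reactant end of the path, by 0.7 kcal/mol, which counts as about the same. For the third level, in electronic energy in the gas phase, the change from B3LYP-D3(BJ)/def2-SVP to ωB97M-V/def2-TZVP//B3LYP-D3(BJ)/def2-SVP raises the barrier, counted from the minimum at the reactant end of the path, by 2.8 kcal/mol.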